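Student: How does the barrier of this cycloaddition differ from one level of theory to another?

Start with the bonds. In `F[C:4]([CH:3]=[CH2:8])=[CH2:7].N#C/[CH:2]=[CH:1]\C#N>>N#C[C@@H:2]1[CH2:8][CH:3]=[C:4](F)[CH2:7][C@@H:1]1C#N` two bonds have to be made: C8-C2 forms, and C7-C1 forms. No bond is broken outright. On the diene `F[C:4]([CH:3]=[CH2:8])=[CH2:7]`, C8-C3 drops to a single bond and C4-C7 drops to a single bond, while C3-C4 rises to a double bond. On the dinitrile `N#C/[CH:2]=[CH:1]\C#N`, C2-C1 drops to a single bond. C4 carries the fluorine; C1 and C2 each carry a cyano group. C8 and C7 are the two methylene ends of the diene, and each of them is joined to one carbon of the alkene, so a ring closes. The product `N#C[C@@H]1CC=C(F)C[C@@H]1C#N` is a cyclohexene with the fluorine on its double bond and the two cyano groups on neighbouring ring carbons.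

At the saddle point the reacting atoms form a ring of six atoms, and its shape is exo. The saddle point and the minima on both sides were optimised at B3LYP-D3(BJ)/def2-SVP in the gas phase. Every other level is a single point on those geometries.

Two things are open. What does going to each of the other levels do to the barrier? And how high is the barrier at each of them?

An energy needs a convention, and it is this one: barriers are counted from the separated molecules; unless something else is named they are given in electronic energy, in the gas phase, at B3LYP-D3(BJ)/def2-SVP.

The shifts come before the barriers themselves. One comparison goes like this: set against B3LYP-D3(BJ)/def2-SVP, M06-2X/6-31G(d)//B3LYP-D3(BJ)/def2-SVP raises the barrier, counted from the separated molecules, by 1.7 kcal/mol, both in electronic energy in the gas phase. Then comes the remaining one: set against B3LYP-D3(BJ)/def2-SVP, PBE0-D3(BJ)/def2-TZVP//B3LYP-D3(BJ)/def2-SVP moves the barrier, counted from the separated molecules, by 0.6 kcal/mol, which counts as about the same, both in electronic energy in the gas phase.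

Now the heights, with the levels in the same order. According to the calculation, the barrier in electronic energy above the separated molecules in the gas phase, always with the saddle point and the minima on both sides as optimised at B3LYP-D3(BJ)/def2-SVP, comes to 13.2 kcal/mol at B3LYP-D3(BJ)/def2-SVP, 15.0 kcal/mol at M06-2X/6-31G(d) and 12.6 kcal/mol at PBE0-D3(BJ)/def2-TZVP.

The reaction energies belong in a paragraph of their own. The optimised structures of the two sides give a -44.6 kcal/mol reaction energy in electronic energy between the separate, relaxed molecules of the two sides at B3LYP-D3(BJ)/def2-SVP in the gas phase. Next in the order of levels stands a -51.5 kcal/mol reaction energy in electronic energy between the separate, relaxed molecules of the two sides at M06-2X/6-31G(d)//B3LYP-D3(BJ)/def2-SVP in the gas phase. The series closes with a -50.1 kcal/mol reaction energy in electronic energy between the separate, relaxed molecules of the two sides at PBE0-D3(BJ)/def2-TZVP//B3LYP-D3(BJ)/def2-SVP in the gas phase.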